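I start with the ring of six reacting atoms, as drawn for the trifluoromethyl member: `FC(F)(F)[C:1]([CH:5]=[CH2:6])=[CH2:9].Fc1c(F)c(F)c(C[CH:2]=[O:7])c(F)c1F>>Fc1c(F)c(F)c(C[C@@H:2]2[CH2:6][CH:5]=[C:1](C(F)(F)F)[CH2:9][O:7]2)c(F)c1F`. Going round it I meet C1, C5, C6, C2, O7, C9, and then C1 again. The second molecule stays `[O:7]=[CH:2]Cc1c(F)c(F)c(F)c(F)c1F` in both members. Two bonds form: C6-C2 and C9-O7. C2-O7 drops to a single bond. C1-C9 drops to a single bond, C6-C5 drops to a single bond, and C5-C1 rises to a double bond.

Now the one change. The methyl member is `C[C:1]([CH:5]=[CH2:6])=[CH2:9].Fc1c(F)c(F)c(C[CH:2]=[O:7])c(F)c1F>>C[C:1]1=[CH:5][CH2:6][C@H:2](Cc2c(F)c(F)c(F)c(F)c2F)[O:7][CH2:9]1`. I compare it with the drawing above, atom by atom. The ring atoms carry the same labels. The group on C1 is what differs: trifluoromethyl in one member, methyl in the other. C1 forms no new bond of its own. It is a neighbour of C9, which gains the bond to O7. C1 is two bonds from C6, across C5.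

What does the swap do to the barrier? Does either forming bond stand at a different stage in one member? Does the charge on a reacting atom differ? Where does each reaction end?

I need energies now. Energies are given in electronic energy at ωB97M-V/def2-TZVP//B3LYP-D3(BJ)/def2-SVP in the gas phase and a barrier is counted from the separated molecules, unless something else is named. The members are compared by their exo transition states, and the endo ones are left out. Across the swap on C1, from the methyl member to the trifluoromethyl member the barrier in electronic energy above the separated molecules at ωB97M-V/def2-TZVP//B3LYP-D3(BJ)/def2-SVP in the gas phase goes down by 2.6 kcal/mol, from 27.8 kcal/mol to 25.2 kcal/mol.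

I commit to that gap and go to the transition states. My next bond is C9-O7, whose carbon is bonded to C1. Then C6-C2. Then the charges on C6, C9, C2 and O7. I fix the measures here: by bond order is meant the Wiberg bond order in the IAO basis, by charge the IAO charge, at B3LYP-D3(BJ)/def2-SVP. Setting the two transition states side by side, the two members are about the same in the share of its change in bond order that C6-C2 has made, the share of its change in bond order that C9-O7 has made, the charge on C6, the charge on C9, the charge on C2 and the charge on O7, all at the transition state. I leave those six quantities as they stand.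

Now the end of the path. The ring is closed there, with a double bond between C5 and C1 in each product: `Fc1c(F)c(F)c(C[C@@H]2CC=C(C(F)(F)F)CO2)c(F)c1F` and `CC1=CC[C@H](Cc2c(F)c(F)c(F)c(F)c2F)OC1`. How do the two reaction energies compare? The reaction energy in electronic energy between the separate, relaxed molecules of the two sides at ωB97M-V/def2-TZVP//B3LYP-D3(BJ)/def2-SVP in the gas phase for the trifluoromethyl member, -31.3 kcal/mol, is lower than that for the methyl member, -29.8 kcal/mol.

One last pair of barriers remains, taken at the level used for the geometries. I set it beside the pair above. The barrier in electronic energy above the separated molecules at B3LYP-D3(BJ)/def2-SVP in the gas phase for the trifluoromethyl member, 20.1 kcal/mol, is lower than that for the methyl member, 21.9 kcal/mol.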